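`C#[C:9][CH2:2][OH:8].CC(C)[C:3](C)=[O:4]`

C3-C9 and O4-H8 have to form, and C2-C9 and O8-H8 have to break, in the reaction `C#[C:9][CH2:2][OH:8].CC(C)[C:3](C)=[O:4]>>[O:8]=[CH2:2].C#[C:9][C:3](C)(C(C)C)[OH:4]`. A carbon-carbon bond forms, a hydrogen-oxygen bond forms, a carbon-carbon bond breaks, a hydrogen-oxygen bond breaks, a carbon-oxygen single bond becomes a double bond and a carbon-oxygen double bond becomes a single bond: this pattern the step shares with the other members of its class, steps that start from two molecules, all from a public data set, all recomputed alike. Membership goes by the changing bonds and by which of them share an atom, not by what else the molecules bear; the largest member has 10 non-hydrogen atoms.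

One reactant, `C#[C:9][CH2:2][OH:8]`, is propargyl alcohol. Its methylene carbon C2 bears two hydrogens and stands between the hydroxyl oxygen O8 and the internal alkyne carbon C9. O8 carries H8, and C9 is triple-bonded to a terminal carbon that bears one hydrogen. The other reactant, `C[C:3](=[O:4])C(C)C`, is methyl isopropyl ketone: its carbonyl carbon C3 bears a methyl group and an isopropyl group and is double-bonded to O4. Two pieces pass between the molecules. H8 moves from O8 to O4, and C9, with the terminal alkyne carbon on it, moves from C2 to C3. C2-O8 rises to a double bond, and C3-O4 drops to a single bond. At the saddle point the reacting atoms form a ring of six atoms: C2, O8, H8, O4, C3 and C9. New among the products is formaldehyde, `[CH2:2]=[O:8]`, with C2 double-bonded to O8, and the tertiary alcohol `C#[C:9][C:3](C)([OH:4])C(C)C`, in which C3 now bears the ethynyl group beside its methyl and isopropyl groups, and O4 is a hydroxyl oxygen carrying the former H8.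

Gas phase, electronic energies, barriers from the separated molecules; the geometries come from B3LYP-D3(BJ)/def2-SVP. The barrier of this step: 46.2 kcal/mol at B3LYP/def2-SVP; 38.0 kcal/mol at B3LYP-D3(BJ)/def2-SVP; the move, -8.2 kcal/mol. Its class, 119 steps computed alike, has a median of -6.4 kcal/mol for that change, with eight of ten from -8.1 kcal/mol to -5.0 kcal/mol: this step lies under the lower end of that span. For a next step computed alike expect the barrier at B3LYP-D3(BJ)/def2-SVP within 1.7 kcal/mol of its barrier at B3LYP/def2-SVP plus the class's median: in the class itself that held for eight of ten or more of the steps. With nothing added this step's barrier at B3LYP/def2-SVP lies 8.2 kcal/mol from the one at B3LYP-D3(BJ)/def2-SVP; the class's median brings it to 39.8 kcal/mol, which is 1.8 kcal/mol off: outside the allowance. The 119 steps counted include this step.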